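Notes for later, on this step: `C[C:8]1=[C:7](OC(F)(F)F)[CH2:10][CH:1]=[CH:2][CH2:6]1>>C[c:8]1[c:7](OC(F)(F)F)[cH:10][cH:1][cH:2][cH:6]1.[H][H]`. The reactant ring has six carbons. C7 carries the trifluoromethoxy group, C8 carries a methyl group, and these two atoms share a ring double bond. C10 is bonded to C7, C6 is bonded to C8, and each of these two ring carbons holds two hydrogens. The second ring double bond lies between C1 and C2. The two hydrogens that leave stand on different ring carbons: H10 on C10 and H6 on C6. Between those carbons lie C1 and C2 on one side of the ring, and C7 and C8 on the other. Two bonds break, H10-C10 and C6-H6, and H10-H6 forms. Neither substituent is touched in the drawing. The right-hand side holds the arene `Cc1ccccc1OC(F)(F)F` and dihydrogen `[H][H]`.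

The step drawn here, read from left to right, is a loss of dihydrogen from a cyclohexa-1,4-diene to an arene.

What is open? How high is the saddle point between these two ends? Does that height change when the energy method changes on the same geometries, and by how much? What happens to it once a solvent continuum is switched on? And where does the step land relative to its reactant?

First the convention for these notes: unless something else is named, an energy here is an electronic energy at ωB97M-V/def2-TZVP on geometries from B3LYP-D3(BJ)/def2-SVP in the gas phase, and a barrier is counted from the minimum at the reactant end of the path. The saddle point stands at a barrier of 52.1 kcal/mol in electronic energy above the minimum at the reactant end of the path at ωB97M-V/def2-TZVP//B3LYP-D3(BJ)/def2-SVP in the gas phase. That is one way of quoting it. Same structures, other methods: what comes out? On the geometries optimised at B3LYP-D3(BJ)/def2-SVP, the saddle point's and those of the minima on both sides, the barrier in electronic energy above the minimum at the reactant end of the path in the gas phase comes to 48.6 kcal/mol at B3LYP-D3(BJ)/def2-SVP, 54.6 kcal/mol at M06-2X/6-31G(d), 48.3 kcal/mol at PBE0-D3(BJ)/def2-TZVP and 52.1 kcal/mol at ωB97M-V/def2-TZVP. Now each against the method that made the geometries. Set against B3LYP-D3(BJ)/def2-SVP, M06-2X/6-31G(d)//B3LYP-D3(BJ)/def2-SVP raises the barrier, counted from the minimum at the reactant end of the path, by 6.0 kcal/mol, both in electronic energy in the gas phase. Next, set against B3LYP-D3(BJ)/def2-SVP, PBE0-D3(BJ)/def2-TZVP//B3LYP-D3(BJ)/def2-SVP moves the barrier, counted from the minimum at the reactant end of the path, by 0.3 kcal/mol, which counts as about the same, both in electronic energy in the gas phase.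

Solvent comes last: two solvents, two continuum models for each. Going from the gas phase to a conductor-like polarizable continuum model of acetonitrile at B3LYP-D3(BJ)/def2-SVP, in electronic energy, moves the barrier, counted from the minimum at the reactant end of the path, by 0.2 kcal/mol, which counts as about the same, and going from the gas phase to the SMD (solvation model based on density) continuum model of acetonitrile at B3LYP-D3(BJ)/def2-SVP, in electronic energy, moves the barrier, counted from the minimum at the reactant end of the path, by 0.2 kcal/mol, which counts as about the same. For the second solvent, going from the gas phase to a conductor-like polarizable continuum model of toluene at B3LYP-D3(BJ)/def2-SVP, in electronic energy, moves the barrier, counted from the minimum at the reactant end of the path, by 0.1 kcal/mol, which counts as about the same, and going from the gas phase to the SMD (solvation model based on density) continuum model of toluene at B3LYP-D3(BJ)/def2-SVP, in electronic energy, moves the barrier, counted from the minimum at the reactant end of the path, by 0.3 kcal/mol, which counts as about the same.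

That leaves the far end of the path. The step comes to a reaction energy of -1.0 kcal/mol in electronic energy between the minima at the two ends of the path at B3LYP-D3(BJ)/def2-SVP in the gas phase. It also stands at a reaction energy of 1.7 kcal/mol in electronic energy between the minima at the two ends of the path at ωB97M-V/def2-TZVP//B3LYP-D3(BJ)/def2-SVP in the gas phase.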